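What changes at the atoms of this step, and what margin do I keep on its reaction energy?

Start with the drawing, `C/[CH:6]=[C:7](\C(F)F)[O:1][B:4](C)C.C[CH:3]=[O:9]>>C[C@@H:6]([C:7](C(F)F)=[O:1])[C@@H:3](C)[O:9][B:4](C)C`, and with the groups at its reacting atoms. As drawn, from left to right, this step is an aldol addition of a boron enolate to an aldehyde over a ring of six in which boron passes from the enolate's oxygen to the aldehyde's.

Two molecules stand on the left. The enolate has a methyl group on C6 and a difluoromethyl group on C7, and the drawing places that methyl group across the double bond from O1. Two methyl groups sit on B4. The aldehyde is acetaldehyde, with a methyl group on C3 and O9 as its carbonyl oxygen.

One molecule stands on the right, a ketone whose carbonyl group is made up of C7 and O1. Two bonds are new on this side. C6-C3 forms, joining the enolate's carbon to the aldehyde's carbon, and B4-O9 forms, placing boron on the former aldehyde oxygen. One bond is gone: O1-B4 breaks. Three further bonds differ between the two sides. C7-O1 rises to a double bond, C6-C7 drops to a single bond, and O9-C3 drops to a single bond. C6 and C3 are both stereocentres in the product, each drawn with a defined configuration.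

Both reaction energies are taken between the separate, relaxed molecules of the two sides, the reactant side's energy being taken off the product side's; in this class two molecules become one; a single level serves throughout, B3LYP-D3(BJ)/def2-SVP in the gas phase, for geometries and harmonic frequencies too. For this step the calculation gives a reaction energy of -26.2 kcal/mol in electronic energy and of -22.2 kcal/mol with zero-point energy: its correction is +4.0 kcal/mol. The correction is a change in zero-point energy, the energy that every vibration keeps even at absolute zero: one molecule made from two has more vibrations than the two had together. Over all 22,029 computed steps in which two molecules become one, whatever their class, none larger than 28 non-hydrogen atoms, the corrections centre on a median of +4.5 kcal/mol, with four in five between +3.4 kcal/mol and +5.6 kcal/mol; for a similar step of a class not counted here: add 4.5 kcal/mol to its electronic reaction energy; margin 1.1 kcal/mol. That count is mostly of cycloadditions, though, and a whole class of any kind can lie outside its margin. Narrowed to this class (54 counted steps) the median correction is +4.2 kcal/mol and four in five fall between +3.5 kcal/mol and +4.8 kcal/mol; the step told here stands inside that range. The reaction energy with zero-point energy of a further step of this class is estimated by its electronic reaction energy plus 4.2 kcal/mol, the margin being 0.7 kcal/mol, as far as that range reaches from the median; what the margin covers is the correction's spread, not the error of a reaction energy. Here the rule by the count of molecules yields -21.7 kcal/mol and the calculation -22.2 kcal/mol: a gap of 0.5 kcal/mol, inside that rule's margin of 1.1 kcal/mol. The class's rule, worked likewise: -26.2 kcal/mol plus 4.2 kcal/mol gives -22.0 kcal/mol, 0.2 kcal/mol from the computed -22.2 kcal/mol, inside the class's margin of 0.7 kcal/mol; on this step the class's rule is the closer of the two.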